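Let me start with what our forecaster could see, and what not. It had the structures, the bonds that change, the level, the medium and the question. It had no number from the calculation. You get the same view now: `CC(=O)O[C@H]1C[C@@H:7]2[CH:3]=[N:8][C@@:9]1(C)[N:1]=[N:5]2>>CC(=O)O[C@H]1C[CH:7]=[CH:3][N:8]=[C:9]1C.[N:5]#[N:1]`.

The step drawn here, read from left to right, is a retro-Diels-Alder loss of dinitrogen from the bicyclic adduct of an azine and an alkene.

So read the drawing with me. What holds the reactant together? Two bridgehead carbons, C7 and C9, are spanned by three two-atom bridges. One is the azo bridge, N1 and N5. One is the imine bridge, C3 and N8. The third is saturated: a methylene carbon next to C7, and a carbon bearing the ester group next to C9. C9 also carries a methyl group, and C7 carries a hydrogen.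

Which bonds must change? C9-N1 and N5-C7 break, and N1-N5 rises to a triple bond. C9-N8 rises to a double bond, C7-C3 rises to a double bond, and C3-N8 drops to a single bond. Dinitrogen leaves, and a ring of six atoms remains.

What would somebody make of this with no computer at hand? The forecaster reasoned that a very strong nitrogen-nitrogen triple bond would form. It reasoned that the opening of the bicycle would add to the gain, and that the step would be strongly exothermic. The transition state should therefore come early on the path.

Are the two breaking bonds alike? The forecaster argued that they were not equivalent. It thought that loosening C9-N1 would build a heteroatom-stabilized center, since C9 was quaternary, carried a methyl group and was attached to N8. It judged that C7 would get help from the imine bridge, but that this help would be smaller than the push at C9. The forecaster expected C9-N1 to be stretched further than N5-C7 at the transition state.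

And the height of the barrier? The forecaster reasoned that the azo bridge was weak and that the product was conjugated. It judged that a conjugated ring of this kind would bring a limited driving force. It expected the ester group on the saturated bridge to act as a spectator. It guessed one value for the barrier and one length for each breaking bond.

Now turn to the calculation. The saddle point carries a single imaginary frequency of 495i cm-1.

Look at the bridgehead with the methyl group. You start from C9-N1 at 1.52 Å at the reactant end of the path and arrive at C9-N1 at 1.80 Å at the transition state. The forecast of 2.25 Å for C9-N1 was 0.45 Å too long.

Now the other breaking bond: you go from N5-C7 at 1.51 Å at the reactant end of the path to N5-C7 at 1.83 Å at the transition state. The forecast of 2.05 Å for N5-C7 was 0.22 Å too long. Side by side, C9-N1 at the transition state, 1.80 Å, and N5-C7, 1.83 Å, are about the same.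

How is the motion across the saddle shared out? C9-N1 makes up 43% of the stretching of the two breaking bonds in the imaginary mode, and N5-C7 makes up 57% of the stretching of the two breaking bonds in the imaginary mode.

How far have the bonds come? For that question, the charges are IAO charges and the bond orders are of Wiberg's kind, in the IAO basis, at B3LYP-D3(BJ)/def2-SVP. The two breaking bonds stand at a bond order of 0.58 for C9-N1 at the transition state and a bond order of 0.58 for N5-C7. In the remaining ring you then find a bond order of 1.24 for C9-N8, a bond order of 1.24 for C7-C3 and a bond order of 1.59 for C3-N8. The departing nitrogen pair has a bond order of 2.32 for N1-N5.

Put those on a scale. C9-N1 has covered 37% of the way to its product bond order, and N5-C7 has covered 38% of the way to its product bond order. The two breaking bonds have made 37% of their change in bond order on average. At the transition state, N5-C7 and C9-N1 are about equally far along. Along the path N5-C7 and C9-N1 change together, and along the path the bonds change in one stage. As to the position of the saddle point on the path, the blind forecast that the transition state would be early holds: the saddle point is early.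

What about the energies? What follows is electronic energy at ωB97M-V/def2-TZVP on geometries from B3LYP-D3(BJ)/def2-SVP in the gas phase wherever nothing else is named, with each barrier counted from the reactant at its lowest located minimum.

Take the whole step to begin with: the calculation has a reaction energy in electronic energy between the separate, relaxed molecules of the two sides at ωB97M-V/def2-TZVP//B3LYP-D3(BJ)/def2-SVP in the gas phase that comes to -34.3 kcal/mol.

What does a surrounding medium do? Going from the gas phase to the SMD (solvation model based on density) continuum model of acetonitrile at B3LYP-D3(BJ)/def2-SVP, in electronic energy, raises the barrier, counted from the reactant at its lowest located minimum, by 2.1 kcal/mol. Next, going from the gas phase to the SMD (solvation model based on density) continuum model of toluene at B3LYP-D3(BJ)/def2-SVP, in electronic energy, moves the barrier, counted from the reactant at its lowest located minimum, by 1.0 kcal/mol, which counts as about the same.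

And the barrier itself, level by level? On the geometries optimised at B3LYP-D3(BJ)/def2-SVP, the saddle point's and those of the minima on both sides, the barrier in electronic energy above the reactant at its lowest located minimum in the gas phase comes to 6.5 kcal/mol at B3LYP-D3(BJ)/def2-SVP, 6.5 kcal/mol at B3LYP/6-31G(d), 9.4 kcal/mol at PBE0-D3(BJ)/def2-TZVP, 10.6 kcal/mol at ωB97X-D/6-311+G(d,p) and 10.6 kcal/mol at ωB97M-V/def2-TZVP. The blind forecast of 24.0 kcal/mol for the barrier in electronic energy above the reactant at its lowest located minimum at ωB97M-V/def2-TZVP//B3LYP-D3(BJ)/def2-SVP in the gas phase was 13.4 kcal/mol too high.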